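The problem: the step `[H]/N=[C:8](\[O:4]O)[NH:3][C:7](C)=O>>C[C:7](=O)[O:4]O.N=[C:8]=[NH:3]` splits one reactant into two products. How high is the barrier above the reactant, and where does the transition state stand between the two sides? The answer is wanted in the following convention. The saddle point and the energies are the RGD1 data set's: electronic energies at B3LYP-D3/TZVP in the gas phase, each side as the set optimised it, each molecule on its own. The set assigned the saddle point to this reaction with a trained classifier and reports no path followed from it at a DFT level. Bond orders (Wiberg, IAO basis) and IAO charges are ours, at B3LYP-D3(BJ)/def2-SVP on the set's geometries.

Which bonds change? In the reactant, N3 is bonded to both C8 and the acetyl carbon C7, and C8 carries the hydroperoxy oxygen O4. In the products, O4 sits on C7 and the two nitrogens stay with C8. Between these pictures C7-O4 forms, N3-C7 breaks and C8-O4 breaks. The reacting atoms O4, C8, N3 and C7 make a ring of four atoms at the saddle point.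

What would one expect from the structures alone? The forecaster reasoned that a weak bond from C8 to its oxygen and a polarised carbonyl at C7 should help. It thought that a poorly nucleophilic peroxide oxygen and the small ring should count against the step. The forecaster expected C7-O4 to be stretched beyond a normal single bond, and it expected N3-C7 to be stretched too but to a smaller degree.

How high is the barrier? The calculation gives a barrier above the reactant that comes to 56.9 kcal/mol. The blind forecast of 32.0 kcal/mol for the barrier came out 24.9 kcal/mol too low.

What about the two sides? The products stand at an 18.9 kcal/mol reaction energy. For the back reaction there is a reverse barrier of 38.0 kcal/mol above the separate products.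

What does the four-atom ring look like? The optimised saddle point has lengths of 1.70 Å for C7-O4 and 1.67 Å for N3-C7 and 2.00 Å for C8-O4 at the transition state. On the new bond: the forecast of 1.90 Å for C7-O4 came out 0.20 Å too long. For the amide bond, the forecast of 1.70 Å for N3-C7 came out 0.03 Å too long, which counts as a hit.

How far have the bonds come? C8-O4 has made 73% of its change in bond order, and C8-O4 is further along than N3-C7 at the transition state. Over the set, the three forming and breaking bonds have made 56% of their change in bond order on average at the transition state.

The answer: a barrier of 56.9 kcal/mol above the reactant at B3LYP-D3/TZVP; a central transition state.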